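In `C[O:3][C:9][CH2:4]c1cccc(F)c1>>C[O:3]/[CH:9]=[CH:4]/c1cccc(F)c1`, the groups at the reacting atoms can be read directly from the drawing: a methoxy group stands on C9 through O3, and an aryl ring, phenyl with fluorine meta to the point of attachment, stands on the neighbouring carbon C4. As drawn, from left to right, this step is a 1,2-shift of hydrogen in a singlet carbene. The reactant, `C[O:3][C:9][CH2:4]c1cccc(F)c1`, is the carbene itself: C9 has two bonded partners, O3 and C4, and carries no hydrogen. C4 is a methylene carbon, bonded to C9, to the ipso carbon of the ring and to two hydrogens, one of which is H4. The product, `C[O:3]/[CH:9]=[CH:4]/c1cccc(F)c1`, is an enol ether, with C9 and C4 as its alkene carbons. On the product side H4-C9 is the new bond, and H4-C4 is gone: H4 passes from C4 to C9. C4-C9 rises to a double bond. C9 has three bonded partners in the product, O3, C4 and the former H4, and C4 has three as well, C9, the ipso carbon and its one hydrogen. The drawing fixes the alkene as E, with O3 and the ring on opposite sides of C4-C9.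

One set of geometries, optimised at B3LYP-D3(BJ)/def2-SVP, serves both levels; the energies are electronic, in the gas phase; each reaction energy is taken between the reactant and the product, each at its lowest located minimum. This step's reaction energy is -55.5 kcal/mol at B3LYP-D3(BJ)/def2-SVP and -50.0 kcal/mol at ωB97M-V/def2-TZVP; that is a shift of +5.5 kcal/mol. In this class, with 117 steps counted, the median shift is +3.7 kcal/mol and eight of ten fall between +2.6 kcal/mol and +5.4 kcal/mol; this step is among those counted and lies over that span. Given a further step of the class, the estimate of the reaction energy at ωB97M-V/def2-TZVP is the value at B3LYP-D3(BJ)/def2-SVP plus 3.7 kcal/mol, give or take 1.7 kcal/mol, that span's farthest reach from its median; what the margin covers is the shift's spread among the counted steps, not the error of either level. On this step: -55.5 kcal/mol plus 3.7 kcal/mol gives -51.8 kcal/mol, where ωB97M-V/def2-TZVP gives -50.0 kcal/mol; the difference, 1.8 kcal/mol, is outside the margin.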